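I begin with the bonds, and I read them off the step as drawn: `Fc1cc(F)cc([C@@H:5]2[CH:4]=[C:8](C(F)(F)F)[O:6]2)c1>>Fc1cc(F)cc(/[CH:5]=[CH:4]/[C:8](C(F)(F)F)=[O:6])c1`. One bond has to break, and that is O6-C5. I see no bond that has to form between atoms that were apart. The other changes are changes of order. O6-C8 rises to a double bond. C4-C5 rises to a double bond. C8-C4 drops to a single bond.

As drawn, from left to right, this step is a four-electron ring opening of a 2H-oxete.

Now I fix the structure in my head. The reactant holds a four-membered ring with one oxygen in it. C5 carries one hydrogen and the difluorophenyl ring. C8 carries the trifluoromethyl group. On the right, the ring is gone and the chain is open, with O6 as a carbonyl oxygen on C8.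

So I have questions. How high is the barrier? From where do I count it? How far does the number move when I change the level on the same geometries? How far does it move when I change the medium?

I need a convention before any energy. Energies are given in electronic energy at ωB97M-V/def2-TZVP//B3LYP-D3(BJ)/def2-SVP in the gas phase, unless something else is named, and a barrier is counted from the reactant at its lowest located minimum.

The height comes next. The calculation gives a barrier of 21.0 kcal/mol in electronic energy above the reactant at its lowest located minimum at ωB97M-V/def2-TZVP//B3LYP-D3(BJ)/def2-SVP in the gas phase.

Now the starting point. The left side of the step holds one molecule. The minimum at the reactant end of the path is a starting point of its own. That start gives a barrier of 21.0 kcal/mol in electronic energy above the minimum at the reactant end of the path at ωB97M-V/def2-TZVP//B3LYP-D3(BJ)/def2-SVP in the gas phase.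

Now I keep the geometries and change the level. On the geometries optimised at B3LYP-D3(BJ)/def2-SVP, the saddle point's and those of the minima on both sides, the barrier in electronic energy above the reactant at its lowest located minimum in the gas phase comes to 16.7 kcal/mol at B3LYP-D3(BJ)/def2-SVP, 15.6 kcal/mol at B3LYP-D3(BJ)/6-31G(d), 14.4 kcal/mol at B3LYP-D3(BJ)/def2-TZVP, 23.3 kcal/mol at M06-2X/def2-TZVP and 21.0 kcal/mol at ωB97M-V/def2-TZVP.

I take each one against the level of the geometry itself. Keeping the functional, going from B3LYP-D3(BJ)/def2-SVP to B3LYP-D3(BJ)/6-31G(d)//B3LYP-D3(BJ)/def2-SVP, in electronic energy in the gas phase, lowers the barrier, counted from the reactant at its lowest located minimum, by 1.1 kcal/mol. Still with that functional, going from B3LYP-D3(BJ)/def2-SVP to B3LYP-D3(BJ)/def2-TZVP//B3LYP-D3(BJ)/def2-SVP, in electronic energy in the gas phase, lowers the barrier, counted from the reactant at its lowest located minimum, by 2.3 kcal/mol. Changing the functional as well, going from B3LYP-D3(BJ)/def2-SVP to M06-2X/def2-TZVP//B3LYP-D3(BJ)/def2-SVP, in electronic energy in the gas phase, raises the barrier, counted from the reactant at its lowest located minimum, by 6.6 kcal/mol.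

The medium is my last question. I take acetonitrile with two continuum models. Going from the gas phase to a conductor-like polarizable continuum model of acetonitrile at B3LYP-D3(BJ)/def2-SVP, in electronic energy, lowers the barrier, counted from the reactant at its lowest located minimum, by 2.0 kcal/mol. Going from the gas phase to the SMD (solvation model based on density) continuum model of acetonitrile at B3LYP-D3(BJ)/def2-SVP, in electronic energy, lowers the barrier, counted from the reactant at its lowest located minimum, by 2.0 kcal/mol.

I do the same for toluene. Going from the gas phase to a conductor-like polarizable continuum model of toluene at B3LYP-D3(BJ)/def2-SVP, in electronic energy, lowers the barrier, counted from the reactant at its lowest located minimum, by 1.1 kcal/mol. Going from the gas phase to the SMD (solvation model based on density) continuum model of toluene at B3LYP-D3(BJ)/def2-SVP, in electronic energy, lowers the barrier, counted from the reactant at its lowest located minimum, by 1.1 kcal/mol.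

That leaves the end of the step, `O=C(/C=C/c1cc(F)cc(F)c1)C(F)(F)F`.

The step has a -32.5 kcal/mol reaction energy in electronic energy between the minima at the two ends of the path at B3LYP-D3(BJ)/def2-SVP in the gas phase.

The path shows a -26.9 kcal/mol reaction energy in electronic energy between the minima at the two ends of the path at ωB97M-V/def2-TZVP//B3LYP-D3(BJ)/def2-SVP in the gas phase.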